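Let us start with what is drawn. The diene `[CH2:5]=[CH:1][C:7](=[CH2:6])CC` carries an ethyl group on C7, an inner carbon, and its two ends C5 and C6 are plain methylene carbons. The alkene `[CH2:8]=[CH:4]C(N)=O` carries a primary amide group on C4, while C8 is an unsubstituted methylene end. C5-C4 forms and C6-C8 forms, so a six-membered ring closes, giving `CCC1=CC[C@H](C(N)=O)CC1`.

How high a climb would we expect from that alone? The forecaster reasoned that the amide group pulls density out of the alkene and makes it a decent acceptor. It reasoned that the ethyl group pushes density into the diene. The forecaster judged that the two groups should ease the parent cycloaddition only a little. For the reaction energy the forecaster argued that two new single bonds should be bought with two pi bonds, so the step should run strongly toward the ring.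

Now we need a convention: barriers are counted from the separated molecules; unless something else is named they are given in electronic energy, in the gas phase, at ωB97M-V/def2-TZVP//B3LYP-D3(BJ)/def2-SVP. For the exo saddle point we write down a barrier of 17.3 kcal/mol in electronic energy above the separated molecules at ωB97M-V/def2-TZVP//B3LYP-D3(BJ)/def2-SVP in the gas phase. On the height of the climb, the blind forecast of 21.0 kcal/mol for the barrier in electronic energy above the separated molecules at ωB97M-V/def2-TZVP//B3LYP-D3(BJ)/def2-SVP in the gas phase lies 3.7 kcal/mol over the calculated value. Across the whole step the calculation finds a -47.7 kcal/mol reaction energy in electronic energy between the separate, relaxed molecules of the two sides at ωB97M-V/def2-TZVP//B3LYP-D3(BJ)/def2-SVP in the gas phase. The blind forecast of -42.0 kcal/mol for the reaction energy in electronic energy between the separate, relaxed molecules of the two sides at ωB97M-V/def2-TZVP//B3LYP-D3(BJ)/def2-SVP in the gas phase lies 5.7 kcal/mol over the calculated value.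

That is one number for this saddle point, and we can walk through the kinds of energy. With the vibrational ground level included, going from electronic energy to electronic energy with zero-point energy at B3LYP-D3(BJ)/def2-SVP in the gas phase raises the barrier, counted from the separated molecules, by 1.6 kcal/mol. Next, going from electronic energy to enthalpy at B3LYP-D3(BJ)/def2-SVP in the gas phase moves the barrier, counted from the separated molecules, by 0.9 kcal/mol, which counts as about the same. The free energy of activation is the free energy of the saddle point minus that of the chosen starting point, thermal and entropic terms included. For our pair this comes out as a barrier of 31.3 kcal/mol in free energy (harmonic, 1 atm) above the separated molecules at ωB97M-V/def2-TZVP//B3LYP-D3(BJ)/def2-SVP in the gas phase. Treating the soft vibrations differently leaves us with a barrier of 32.4 kcal/mol in free energy (low modes after Grimme, 1 atm) above the separated molecules at ωB97M-V/def2-TZVP//B3LYP-D3(BJ)/def2-SVP in the gas phase. Changing the standard state, we get a barrier of 29.4 kcal/mol in free energy (harmonic, 1 M) above the separated molecules at ωB97M-V/def2-TZVP//B3LYP-D3(BJ)/def2-SVP in the gas phase.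

Then the starting point of the count. The two partners can meet in a complex, and from there the same saddle point shows a barrier of 19.1 kcal/mol in electronic energy above the complex of the two partners at ωB97M-V/def2-TZVP//B3LYP-D3(BJ)/def2-SVP in the gas phase. In free energy that zero yields a barrier of 22.8 kcal/mol in free energy (harmonic, 1 atm) above the complex of the two partners at ωB97M-V/def2-TZVP//B3LYP-D3(BJ)/def2-SVP in the gas phase. At the geometry level, counted from the complex of the two partners the barrier in electronic energy at B3LYP-D3(BJ)/def2-SVP in the gas phase is 3.2 kcal/mol higher than counted from the separated molecules. Keep basis-set superposition in mind: with a double-zeta basis, partners that sit close use each other's basis functions, so the complex and the saddle point both come out a few kcal/mol too low relative to the separated molecules.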